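Notes to self on a ring expansion, forecast against calculation. The forecaster saw the drawn structures, the list of changing bonds, the level and the medium. It saw no energy, no length and no bond order.

The reactant is `N[C:1]1([N:7]=[C:4]=O)CC[CH2:5]1`, a four-membered carbon ring. C1 carries an amino group and the isocyanate nitrogen N7. The product is `N[C:1]1=[N:7][C:4](=O)[CH2:5]CC1`, a six-membered ring that now contains N7 and C4. With labels the step is `N[C:1]1([N:7]=[C:4]=O)CC[CH2:5]1>>N[C:1]1=[N:7][C:4](=O)[CH2:5]CC1`. The new bond is C5-C4, which forms. The old ring bond C5-C1 breaks. C1-N7 rises to a double bond. C4-N7 drops to a single bond. At the saddle point the reacting atoms C1, N7, C4 and C5 make a ring of four atoms.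

Now the reasoning of the forecast. The forecaster pictured C5 hopping across N7 through a bridge in which it would be partly bonded to both C1 and C4. It reasoned that the amino group would feed electron density into C1 as the old bond loosens, and that C4 would be a ready acceptor for the migrating carbon. The forecaster thought that opening the small ring would also help the barrier. Against that, it reasoned that bending the isocyanate group and squeezing into the bridge would cost something. The forecaster judged the step to be quite exothermic but the bridge symmetric-looking, so it expected a transition state roughly midway. It expected the forming bond to be a little longer than the breaking one there.

Geometry comes next. In the reactant minimum the optimised structure has C5-C1 at 1.57 Å at the reactant end of the path. At the saddle point this bond appears as C5-C1 at 2.17 Å at the transition state. On that distance: the forecast of 1.95 Å for C5-C1 came out 0.22 Å too short. The other contact of C5 is found as C5-C4 at 2.24 Å. The forecast of 2.10 Å for C5-C4 came out 0.14 Å too short, which counts as a hit. For reference, the finished bond is C5-C4 at 1.53 Å at the product end of the path.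

How far have the bonds come? A word on definitions: the bond orders are of Wiberg's kind, in the IAO basis and the charges are IAO charges, at B3LYP-D3(BJ)/def2-SVP. In the calculation C5-C1 has made 61% of its change in bond order at the transition state, and C5-C4 has made 27% of its change in bond order. Putting both on one scale, on average the two forming and breaking bonds stand at 44% of their change in bond order. As to where the saddle point lies, the blind forecast that the transition state would be central holds: the saddle point is central.

Charges on the migrating carbon, for my own bookkeeping: the calculation finds C5 with a charge of -0.27 e at the reactant end of the path and C5 with a charge of -0.46 e at the transition state.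

Finally the energies. The convention: what follows is electronic energy at M06-2X/def2-TZVP on geometries from B3LYP-D3(BJ)/def2-SVP in the gas phase wherever nothing else is named, with each barrier counted from the minimum at the reactant end of the path. Across the whole step the computed result is a -26.5 kcal/mol reaction energy in electronic energy between the minima at the two ends of the path at M06-2X/def2-TZVP//B3LYP-D3(BJ)/def2-SVP in the gas phase. The climb to the saddle point comes out as a 48.3 kcal/mol barrier in electronic energy above the minimum at the reactant end of the path at M06-2X/def2-TZVP//B3LYP-D3(BJ)/def2-SVP in the gas phase. Set beside this number, the blind forecast of 27.0 kcal/mol for the barrier in electronic energy above the minimum at the reactant end of the path at M06-2X/def2-TZVP//B3LYP-D3(BJ)/def2-SVP in the gas phase came out 21.3 kcal/mol too low.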